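Which bonds have to be made and broken in `CC(C)S(=O)(=O)[N:6]=[S@@:4](C)[CH2:7][C:3](C)=[CH2:8]>>CC(C)S(=O)(=O)[N:6]([CH2:8][C:3](C)=[CH2:7])[S:4]C`? C8-N6 forms and C7-S4 breaks. In the same step, C3-C7 rises to a double bond, and C8-C3 and S4-N6 each drop to a single bond. The methyl group stays on S4, and the isopropylsulfonyl group stays on N6. The step drawn here, read from left to right, is a [2,3] rearrangement of an allyl sulfilimine to an N-allyl sulfenamide.

That is the drawing; what does the step cost? The saddle point and the minima on both sides were optimised at B3LYP-D3(BJ)/def2-SVP in the gas phase. Every other level named below is a single point on those structures, with nothing reoptimised. Three things have to be known. How high is the saddle point at the level where it was found? What separates the two ends of the step? And how far does each answer depend on the level?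

The setting, unless another is named: electronic energy, B3LYP-D3(BJ)/def2-SVP, the gas phase, with a barrier measured from the reactant at its lowest located minimum. The climb to the saddle point comes out as a barrier of 10.9 kcal/mol at B3LYP-D3(BJ)/def2-SVP in the gas phase, in electronic energy, above the reactant at its lowest located minimum. For the whole step, the calculation finds a reaction energy of -29.0 kcal/mol at B3LYP-D3(BJ)/def2-SVP in the gas phase, in electronic energy, between the reactant and the product, each at its lowest located minimum.

Can those two numbers be taken at face value? One level is not enough to tell, so the basis set in the name comes next, with the functional kept. This single point assigns the step a barrier of 11.5 kcal/mol at B3LYP-D3(BJ)/6-31G(d)//B3LYP-D3(BJ)/def2-SVP in the gas phase, in electronic energy, above the reactant at its lowest located minimum. The two ends of the step then stand at a reaction energy of -26.1 kcal/mol at B3LYP-D3(BJ)/6-31G(d)//B3LYP-D3(BJ)/def2-SVP in the gas phase, in electronic energy, between the reactant and the product, each at its lowest located minimum. Set against B3LYP-D3(BJ)/def2-SVP, B3LYP-D3(BJ)/6-31G(d)//B3LYP-D3(BJ)/def2-SVP moves the barrier, counted from the reactant at its lowest located minimum, by 0.6 kcal/mol: the two values count as about the same; both barriers are in electronic energy in the gas phase.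

What happens when the functional in the name changes and that basis set stays? The saddle point now stands at a barrier of 17.2 kcal/mol at M06-2X/6-31G(d)//B3LYP-D3(BJ)/def2-SVP in the gas phase, in electronic energy, above the reactant at its lowest located minimum. The step as a whole comes to a reaction energy of -28.1 kcal/mol at M06-2X/6-31G(d)//B3LYP-D3(BJ)/def2-SVP in the gas phase, in electronic energy, between the reactant and the product, each at its lowest located minimum. Set against B3LYP-D3(BJ)/def2-SVP, M06-2X/6-31G(d)//B3LYP-D3(BJ)/def2-SVP raises the barrier, counted from the reactant at its lowest located minimum, by 6.3 kcal/mol; both barriers are in electronic energy in the gas phase.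

One name remains, with this second functional kept and the basis set changed once again. What does it give? The computed climb is a barrier of 21.6 kcal/mol at M06-2X/def2-TZVP//B3LYP-D3(BJ)/def2-SVP in the gas phase, in electronic energy, above the reactant at its lowest located minimum. For the two ends of the step, the calculation has a reaction energy of -19.4 kcal/mol at M06-2X/def2-TZVP//B3LYP-D3(BJ)/def2-SVP in the gas phase, in electronic energy, between the reactant and the product, each at its lowest located minimum. Set against B3LYP-D3(BJ)/def2-SVP, M06-2X/def2-TZVP//B3LYP-D3(BJ)/def2-SVP raises the barrier, counted from the reactant at its lowest located minimum, by 10.7 kcal/mol; both barriers are in electronic energy in the gas phase.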